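`Fc1ccccc1[C:2]#[N+:7][S-:9].C[Se][CH:8]=[CH2:3]`

What sits on the reacting atoms, as drawn? In the alkene `[CH2:3]=[CH:8][Se]C` the methylseleno group stands on C8, and C3 is a methylene end. The other partner is a chain of C2, N7 and S9, with a formal positive charge on N7 and a formal negative charge on S9. C2 bears the one group that varies. The labels are those of the 2-fluorophenyl member, `Fc1ccccc1[C:2]#[N+:7][S-:9].C[Se][CH:8]=[CH2:3]>>C[Se][C@@H:8]1[S:9][N:7]=[C:2](c2ccccc2F)[CH2:3]1`. Two bonds form in every member, C2-C3 and S9-C8, while C2-N7 drops from a triple to a double bond and C3-C8 drops to a single bond. Each product is a five-membered ring with one sulfur, one nitrogen and three carbons.

What differs? The series runs through the 2-fluorophenyl, propyl, 4-chlorophenyl and (methoxycarbonyl)methyl members, and in each the varied group stands directly on a reacting atom. In `Fc1ccccc1[C:2]#[N+:7][S-:9]` and `[S-:9][N+:7]#[C:2]c1ccc(Cl)cc1` a benzene ring is bonded to C2. The 2-fluorophenyl member has its fluorine on the ring carbon next to the point of attachment, and the 4-chlorophenyl member has its chlorine on the ring carbon opposite that point. In `CCC[C:2]#[N+:7][S-:9]` and `COC(=O)C[C:2]#[N+:7][S-:9]` a methylene carbon is bonded to C2. The propyl member continues as a plain alkyl chain, and the (methoxycarbonyl)methyl member carries an ester group on that methylene, one carbon away from C2.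

What could be predicted from these drawings alone? The forecaster reasoned that the selenium lone pair would feed the double bond and that the chain bearing C2 would act as the electron acceptor. The forecaster expected that the barrier would fall as the group on C2 pulled density out of the chain and would rise as it pushed density in. A ring conjugated with the chain should also cost something because that conjugation would be partly lost on bending. The forecaster expected the (methoxycarbonyl)methyl member to be lowest because its ester should pull inductively and it would have no conjugation to lose. The propyl member should be highest because a plain donor would slow the attack on C2. The forecaster judged that both ring members would stand between these two because their net pull should outweigh the conjugation penalty. The 2-fluorophenyl member should stand below the 4-chlorophenyl member because its supposedly twisted ring would give up less conjugation (a mistaken premise, since the starting chain is linear and the ring cannot twist out of conjugation with it) and its fluorine would pull harder from a closer position.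

Is that ranking real? Answering needs the barriers, and a convention for them. Unless something else is named, an energy here is an electronic energy at ωB97M-V/def2-TZVP on geometries from B3LYP-D3(BJ)/def2-SVP in the gas phase, and a barrier is counted from the separated molecules. On the order of the four barriers, the blind forecast that the barriers would rise in the order the (methoxycarbonyl)methyl member, the 2-fluorophenyl member, the 4-chlorophenyl member and the propyl member holds as far as the calculation tells them apart: in rising order of the barrier in electronic energy above the separated molecules at ωB97M-V/def2-TZVP//B3LYP-D3(BJ)/def2-SVP in the gas phase: the (methoxycarbonyl)methyl member, 7.6 kcal/mol; the 4-chlorophenyl member, 8.9 kcal/mol, and the propyl member, 8.9 kcal/mol, and the 2-fluorophenyl member, 9.3 kcal/mol, about the same. A spread deserves a look of its own: the calculation gives a range of 1.7 kcal/mol between the lowest and the highest value of the barrier in electronic energy above the separated molecules at ωB97M-V/def2-TZVP//B3LYP-D3(BJ)/def2-SVP in the gas phase in the series. Does a second way of counting the same barriers give the same spread? It gives a range of 3.1 kcal/mol between the lowest and the highest value of the barrier in electronic energy above the separated molecules at B3LYP-D3(BJ)/def2-SVP in the gas phase in the series. What of the propyl member there? It has a barrier of 2.4 kcal/mol in electronic energy above the separated molecules at B3LYP-D3(BJ)/def2-SVP in the gas phase for the propyl member. The 4-chlorophenyl member stands at a barrier of 3.2 kcal/mol in electronic energy above the separated molecules at B3LYP-D3(BJ)/def2-SVP in the gas phase for the 4-chlorophenyl member.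

Which other quantity moves from member to member? Take the reaction energy. Over the four ring closures, in rising order of the reaction energy in electronic energy between the separate, relaxed molecules of the two sides at ωB97M-V/def2-TZVP//B3LYP-D3(BJ)/def2-SVP in the gas phase: the (methoxycarbonyl)methyl member, -55.5 kcal/mol; the 4-chlorophenyl member, -53.8 kcal/mol; the 2-fluorophenyl member, -52.6 kcal/mol; the propyl member, -51.1 kcal/mol.

A reaction energy speaks of the end points alone. What do the saddle points look like? The bond orders are of Wiberg's kind, in the IAO basis and the charges are IAO charges, at B3LYP-D3(BJ)/def2-SVP. The transition state is early in all four members. How long is the C2-C3 contact? The optimised structures have C2-C3 at 2.19 Å at the transition state of the 2-fluorophenyl member and C2-C3 at 2.15 Å at the transition state of the propyl member. The remaining two have C2-C3 at 2.21 Å at the transition state of the 4-chlorophenyl member and C2-C3 at 2.16 Å at the transition state of the (methoxycarbonyl)methyl member. At the sulfur end, in rising order of the length of S9-C8 at the transition state: the 2-fluorophenyl member, 2.92 Å, and the propyl member, 2.94 Å, and the 4-chlorophenyl member, 2.95 Å, about the same; the (methoxycarbonyl)methyl member, 3.01 Å.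

Does that sulfur also differ in charge from member to member? In rising order of the charge on S9 at the transition state: the (methoxycarbonyl)methyl member, -0.06 e, and the propyl member, -0.06 e, about the same; the 4-chlorophenyl member, -0.02 e, and the 2-fluorophenyl member, 0.00 e, about the same.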